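The step is drawn as `C/[CH:5]=[CH:6]/[CH:2]=[CH:3]/Cl.Fc1cc(F)cc(C[CH:7]=[O:4])c1>>C[C@H:5]1[CH:6]=[CH:2][C@@H:3](Cl)[O:4][C@H:7]1Cc1cc(F)cc(F)c1`. On the left, a methyl group sits on C5 and a chlorine atom on C3, the two ends of the open chain C5, C6, C2, C3, in which C5 and C6 are doubly bonded, C2 and C3 likewise, and C6 and C2 singly. The second molecule is an aldehyde: C7 is doubly bonded to O4 and carries one hydrogen and a methylene group, and that methylene group bears a phenyl ring with two fluorine atoms. Two bonds form, C5-C7 and C3-O4. C6-C2 rises to a double bond, while C5-C6, C2-C3 and C7-O4 each drop to a single bond. The product is a six-membered ring containing one oxygen atom, with the chlorine and the oxygen both on C3. The step drawn here, read from left to right, is a hetero-Diels-Alder reaction of a diene with a heterodienophile. Its transition state is endo, and the reacting atoms form a ring of six atoms.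

The forecaster reasoned that an uncatalysed aldehyde with no electron-withdrawing group on its carbonyl would face a barrier above that of an all-carbon cycloaddition of comparable substitution. It thought that the methyl group on C5 would make that end more nucleophilic toward C7, which is probably mistaken, as a methyl group on one end of a diene mainly raises the nucleophilicity of the far end, here C3. The forecaster judged the reaction to be downhill. It reasoned that the strong carbonyl pi bond would keep the step less downhill than an all-carbon cycloaddition.

For the figures that now enter, unless the sentence names something else, read every energy as electronic energy at ωB97M-V/def2-TZVP on geometries from B3LYP-D3(BJ)/def2-SVP in the gas phase and every barrier as measured from the separated molecules. The calculation gives a barrier of 21.9 kcal/mol above the separated molecules, in electronic energy at ωB97M-V/def2-TZVP//B3LYP-D3(BJ)/def2-SVP in the gas phase. On the height of this saddle point, the blind forecast of 32.0 kcal/mol for the barrier in electronic energy above the separated molecules at ωB97M-V/def2-TZVP//B3LYP-D3(BJ)/def2-SVP in the gas phase was 10.1 kcal/mol too high.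

Bare electronic energy is one way of quoting that saddle point among several. Zero-point energy comes next, with a barrier of 24.3 kcal/mol above the separated molecules, in electronic energy with zero-point energy at ωB97M-V/def2-TZVP//B3LYP-D3(BJ)/def2-SVP in the gas phase. The following kind is enthalpy, which shows a barrier of 23.1 kcal/mol above the separated molecules, in enthalpy at ωB97M-V/def2-TZVP//B3LYP-D3(BJ)/def2-SVP in the gas phase. In free energy the climb comes out as a barrier of 39.1 kcal/mol above the separated molecules, in free energy (harmonic, 1 atm) at ωB97M-V/def2-TZVP//B3LYP-D3(BJ)/def2-SVP in the gas phase. The treatment of low modes after Grimme places the entropy of each vibration between that of a harmonic oscillator and that of a free rotor, closer to the rotor the softer the vibration, and it leaves zero-point energy and enthalpy harmonic. That treatment yields a barrier of 39.7 kcal/mol above the separated molecules, in free energy (low modes after Grimme, 1 atm) at ωB97M-V/def2-TZVP//B3LYP-D3(BJ)/def2-SVP in the gas phase. A change of standard state gives a barrier of 37.2 kcal/mol above the separated molecules, in free energy (harmonic, 1 M) at ωB97M-V/def2-TZVP//B3LYP-D3(BJ)/def2-SVP in the gas phase, and beside it stands a barrier of 37.8 kcal/mol above the separated molecules, in free energy (low modes after Grimme, 1 M) at ωB97M-V/def2-TZVP//B3LYP-D3(BJ)/def2-SVP in the gas phase.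

The same structures can also be taken to other levels of theory: with the saddle point and the minima on both sides kept as optimised at B3LYP-D3(BJ)/def2-SVP, the barrier in electronic energy above the separated molecules in the gas phase comes to 15.9 kcal/mol at B3LYP-D3(BJ)/def2-SVP, 18.8 kcal/mol at M06-2X/6-31G(d), 17.9 kcal/mol at PBE0-D3(BJ)/def2-TZVP, 19.2 kcal/mol at ωB97X-D/def2-SVP and 21.9 kcal/mol at ωB97M-V/def2-TZVP. The geometry's own level serves as the yardstick for three of them. With B3LYP-D3(BJ)/def2-SVP as the reference, M06-2X/6-31G(d)//B3LYP-D3(BJ)/def2-SVP gives a barrier, counted from the separated molecules, that is 2.9 kcal/mol higher, in electronic energy in the gas phase. With B3LYP-D3(BJ)/def2-SVP as the reference, PBE0-D3(BJ)/def2-TZVP//B3LYP-D3(BJ)/def2-SVP gives a barrier, counted from the separated molecules, that is 2.0 kcal/mol higher, in electronic energy in the gas phase. With B3LYP-D3(BJ)/def2-SVP as the reference, ωB97X-D/def2-SVP//B3LYP-D3(BJ)/def2-SVP gives a barrier, counted from the separated molecules, that is 3.3 kcal/mol higher, in electronic energy in the gas phase.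

What remains is where the step leads. The step has a reaction energy of -17.6 kcal/mol between the minima at the two ends of the path, in electronic energy at ωB97M-V/def2-TZVP//B3LYP-D3(BJ)/def2-SVP in the gas phase. Its path also shows a reaction energy of -15.4 kcal/mol between the minima at the two ends of the path, in electronic energy at B3LYP-D3(BJ)/def2-SVP in the gas phase. The calculation finds a reaction energy of -28.0 kcal/mol between the separate, relaxed molecules of the two sides, in electronic energy at ωB97M-V/def2-TZVP//B3LYP-D3(BJ)/def2-SVP in the gas phase. The blind forecast of -18.0 kcal/mol for the reaction energy in electronic energy between the separate, relaxed molecules of the two sides at ωB97M-V/def2-TZVP//B3LYP-D3(BJ)/def2-SVP in the gas phase was 10.0 kcal/mol too high.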